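A: Start from the drawing, `CC(C)O[C:2]([CH2:9][CH2:8][CH:3]=[CH2:7])=[CH2:5]`. C2 carries the isopropoxy group, a double bond to the methylene C5, and a single bond to C9. C9 is bonded to C8, C8 to C3, and C3 has a double bond to the terminal methylene C7. Two alkene ends, then, joined by a chain of two methylene carbons.

B: And the product, `CC(C)O[C:2](=[CH2:9])[CH2:5][CH2:7][CH:3]=[CH2:8]`, is the same molecule when the labels are left off. What changes hands?

A: C7-C5 forms between the two terminal methylene carbons. C8-C9 breaks in the middle of the chain. C3-C8 rises to a double bond, and so C8 is a terminal methylene in the product. C9-C2 rises to a double bond. C7-C3 drops to a single bond. C2-C5 drops to a single bond. The isopropoxy group stays on C2 throughout.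

B: So oxygen is a substituent on a reacting carbon and is itself outside the reacting set. What shape do the reacting atoms take at the saddle point?

A: There C2, C5, C7, C3, C8 and C9 form a ring of six atoms, and the optimised structure has it as a boat. The geometries of the saddle point and of the minima on both sides were found at B3LYP-D3(BJ)/def2-SVP in the gas phase.

B: Then the open questions. How high is the barrier at the geometry's own level? What do the other levels give as single points on those geometries? And with both sides the same molecule, what is the reaction energy?

A: The convention comes before any number: barriers are counted from the reactant at its lowest located minimum; unless something else is named they are given in electronic energy, in the gas phase, at B3LYP-D3(BJ)/def2-SVP. For the climb to the boat saddle point the calculation finds a barrier in electronic energy above the reactant at its lowest located minimum at B3LYP-D3(BJ)/def2-SVP in the gas phase that comes to 40.6 kcal/mol. For the balance between the two sides it returns a reaction energy of 0.0 kcal/mol in electronic energy between the separate, relaxed molecules of the two sides at B3LYP-D3(BJ)/def2-SVP in the gas phase.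

B: Keep that basis set and leave the dispersion term out. What is left?

A: That single point yields a barrier in electronic energy above the reactant at its lowest located minimum at B3LYP/def2-SVP//B3LYP-D3(BJ)/def2-SVP in the gas phase that comes to 43.9 kcal/mol. As for the term itself, at B3LYP-D3(BJ)/def2-SVP, in electronic energy, the D3(BJ) dispersion term lowers the barrier, counted from the reactant at its lowest located minimum, by 3.4 kcal/mol.

B: Next the other basis set, still free of the dispersion term.

A: Here the result is a barrier in electronic energy above the reactant at its lowest located minimum at B3LYP/6-31G(d)//B3LYP-D3(BJ)/def2-SVP in the gas phase that comes to 43.5 kcal/mol. Set against the geometry's own level, in electronic energy in the gas phase, the change from B3LYP-D3(BJ)/def2-SVP to B3LYP/6-31G(d)//B3LYP-D3(BJ)/def2-SVP raises the barrier, counted from the reactant at its lowest located minimum, by 3.0 kcal/mol.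

B: And the remaining level?

A: It comes out as a barrier in electronic energy above the reactant at its lowest located minimum at ωB97X-D/6-311+G(d,p)//B3LYP-D3(BJ)/def2-SVP in the gas phase that comes to 46.6 kcal/mol. For the reaction energy this single point has a reaction energy of 0.0 kcal/mol in electronic energy between the separate, relaxed molecules of the two sides at ωB97X-D/6-311+G(d,p)//B3LYP-D3(BJ)/def2-SVP in the gas phase.

B: And its shift against the level of the geometry?

A: For this saddle point, in electronic energy in the gas phase, the change from B3LYP-D3(BJ)/def2-SVP to ωB97X-D/6-311+G(d,p)//B3LYP-D3(BJ)/def2-SVP raises the barrier, counted from the reactant at its lowest located minimum, by 6.1 kcal/mol.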